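Start with the ring as drawn. The hydrogen member `O=[C:5]1[CH2:8][CH2:6][O:3]N1` is a five-membered ring holding a carbonyl carbon C5, a nitrogen, the oxygen O3 and two saturated carbons, C6 and C8. C6 is bonded to O3, and C8 is bonded to C5. The labelled reaction is `O=[C:5]1N[O:3][CH2:6][CH2:8]1>>[CH2:6]=[CH2:8].O=[C:5]1N[O:3]1`. The ring falls apart into an alkene and a three-membered ring: C6-O3 breaks, C8-C5 breaks, and C5-O3 forms. The methyl member `C[CH:6]1[CH2:8][C:5](=O)N[O:3]1` differs in one place only, a methyl group on C6 where the other has a hydrogen. That group sits directly on an atom that gives up its bond to oxygen and becomes an alkene carbon. It is one atom away from C8 and remote from C5.

The forecaster reasoned that the bond from C6 to oxygen would stretch well ahead of the others, leaving C6 short of electrons at the top of the path. It reasoned that an alkyl group on that carbon should stabilise it there, and that the emerging alkene would also be the more substituted and more stable one. The forecaster saw no opposing effect to set against this and expected the methyl member to have the lower barrier by a moderate margin.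

A word on conventions: what follows is electronic energy at ωB97M-V/def2-TZVP on geometries from B3LYP-D3(BJ)/def2-SVP in the gas phase wherever nothing else is named, with each barrier counted from the minimum at the reactant end of the path. On the ordering of the two, the blind forecast that the methyl member would have the lower barrier holds: the barrier in electronic energy above the minimum at the reactant end of the path at ωB97M-V/def2-TZVP//B3LYP-D3(BJ)/def2-SVP in the gas phase for the hydrogen member, 87.7 kcal/mol, is higher than that for the methyl member, 83.9 kcal/mol. From one member to the other, the barrier in electronic energy above the minimum at the reactant end of the path at ωB97M-V/def2-TZVP//B3LYP-D3(BJ)/def2-SVP in the gas phase of the methyl member lies 3.8 kcal/mol below that of the hydrogen member. As for the size of the gap, the blind forecast of 2.5 kcal/mol for the gap by which the methyl member would lie below the other, both barriers taken in electronic energy above the minimum at the reactant end of the path at ωB97M-V/def2-TZVP//B3LYP-D3(BJ)/def2-SVP in the gas phase, came out 1.3 kcal/mol too small, which counts as a hit.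

Now the transition states, where the reacting atoms form a ring of four atoms. For what comes next, bond orders are Wiberg bond orders in the IAO basis, at B3LYP-D3(BJ)/def2-SVP. The methyl group stands on C6. The bond to ask about at once is C6-O3. In the optimised structures, C6-O3 at the transition state of the hydrogen member, 2.17 Å, is shorter than that bond at the transition state of the methyl member, 2.27 Å, and the share of its change in bond order that C6-O3 has made at the transition state of the hydrogen member, 77%, is smaller than that at the transition state of the methyl member, 83%. Next comes the carbon-carbon bond at the other end of the departing alkene. Here C8-C5 at the transition state of the methyl member, 1.81 Å, is shorter than that bond at the transition state of the hydrogen member, 1.87 Å, and the share of its change in bond order that C8-C5 has made at the transition state of the methyl member, 42%, is smaller than that at the transition state of the hydrogen member, 49%. Within each member the two breaking bonds can be set against each other: at the transition state of the hydrogen member, C8-C5 is less advanced than C6-O3, and at the transition state of the methyl member, C8-C5 is less advanced than C6-O3. For the bond that closes the small ring, the two members are about the same in the C5-O3 distance and the share of its change in bond order that C5-O3 has made, all at the transition state. The calculation also finds that the transition state is late in both members. At the end of the path, the reaction energy in electronic energy between the minima at the two ends of the path at ωB97M-V/def2-TZVP//B3LYP-D3(BJ)/def2-SVP in the gas phase for the hydrogen member, 46.1 kcal/mol, and that for the methyl member, 46.5 kcal/mol, are about the same.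

Which distance at the transition state goes with the barrier in this pair?

In this pair the lower barrier in electronic energy above the minimum at the reactant end of the path at ωB97M-V/def2-TZVP//B3LYP-D3(BJ)/def2-SVP in the gas phase goes with the longer C6-O3 distance at the transition state.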